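Start with what hangs on the atoms that will react. In `N#[C:2][NH:3][C:7](N)=[O:5]` the carbon C2 belongs to a cyano group and is bonded to N3; N3 carries one hydrogen and is bonded to C7; C7 carries an amino group and the carbonyl oxygen O5. The other partner, `[CH2:4]=[CH2:9]`, has nothing on its two methylene ends C4 and C9 but hydrogen. Written out with labels, the reaction is `[CH2:4]=[CH2:9].N#[C:2][NH:3][C:7](N)=[O:5]>>[H]/[N:3]=[C:7](/N)[O:5][CH2:9][CH2:4][C:2]#N`.

Compare the two sides and the job is plain. The cyano group has moved from N3 to C4 and O5 now sits on C9, so the two carbons of the alkene stand in the chain between O5 and the cyano group. Two bonds form, C4-C2 and C9-O5, and one breaks, N3-C2. C7-N3 rises to a double bond, C7-O5 drops to a single bond and C9-C4 drops to a single bond. N3 keeps its hydrogen and C7 keeps its amino group. At the transition state the reacting atoms C4, C2, N3, C7, O5 and C9 form a ring of six atoms.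

From these structures one would expect a hard step. The forecaster reasoned that ethylene is a poor partner for either kind of attack, that the nitrile carbon is only moderately electrophilic and that the carbonyl oxygen is a weak nucleophile toward an unactivated alkene. It concluded that nothing here would be polarized enough to make the process easy.

For the order of events, the forecaster expected C4 to attack C2 at the start, since that would bring the alkene carbon to the most electrophilic centre. The closure of C9 onto O5 should come next, to ease the developing charge separation. The forecaster argued that N3 could let go of C2 only once C2 had its new partner and the oxygen had bonded. C9-O5 was therefore expected to change before N3-C2. The forecaster pictured the new bonds mostly in place at the saddle point and the old bond only stretched, and it judged that the transition state would be central. It reasoned that the lag of the bond breaking should give the path two stages under a single transition state, with bond forming followed by a distinct phase of bond breaking.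

Now the calculation, followed from the reactant end. Unless something else is named, an energy here is an electronic energy at B3LYP-D3(BJ)/def2-SVP in the gas phase, and a barrier is counted from the complex of the two partners. Bond orders are Wiberg bond orders in the IAO basis and charges are IAO charges. Three bonds carry the story, the two new ones, C4-C2 and C9-O5, and the old one, N3-C2, and their lengths and bond orders are what to look at on the way. At 3% of the stretch of the path in which the bonds change the electronic energy at B3LYP-D3(BJ)/def2-SVP in the gas phase is 31.1 kcal/mol above the complex of the two partners, with C4-C2 at 2.33 Å (bond order 0.08), C9-O5 at 2.33 Å (0.05), N3-C2 at 1.36 Å (1.13).

Where does the transition state lie? The transition state comes at 50% of the stretch of the path in which the bonds change. The blind forecast that the transition state would be central holds: judged by how far the bond changes have come, the transition state is central. At the saddle point itself, C4-C2 is further along than N3-C2 at the transition state.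

How high is that point? The saddle point carries a barrier in electronic energy above the complex of the two partners at B3LYP-D3(BJ)/def2-SVP in the gas phase that comes to 66.3 kcal/mol. Beside it stands a barrier in electronic energy above the complex of the two partners at ωB97M-V/def2-TZVP//B3LYP-D3(BJ)/def2-SVP in the gas phase that comes to 70.5 kcal/mol. Now the height: the blind forecast of 49.0 kcal/mol for the barrier in electronic energy above the complex of the two partners at B3LYP-D3(BJ)/def2-SVP in the gas phase was 17.3 kcal/mol too low.

And do the bonds change together or one after the other? Along the path C4-C2 changes before N3-C2. Bond by bond, C4-C2 reaches half of its change at 39% of the stretch of the path in which the bonds change, C9-O5 reaches half of its change at 51% of that stretch, and N3-C2 reaches half of its change at 62% of that stretch. The blind forecast that C9-O5 would change before N3-C2 along the path has the numbers leaning in its favour: they put C9-O5 ahead, though not by enough on every measure for a firm call. As for the form of the path, the forecast that the path would run in two stages does not hold: the path has a single stage.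

Past the saddle point, the same three bonds are the ones to watch. At 76% of the stretch of the path in which the bonds change the electronic energy at B3LYP-D3(BJ)/def2-SVP in the gas phase is 50.0 kcal/mol above the complex of the two partners, with C4-C2 at 1.54 Å (bond order 0.97), C9-O5 at 1.58 Å (0.84), N3-C2 at 1.79 Å (0.40). At 76% of that stretch the path is not yet at its end: the energy there lies 51.0 kcal/mol above the minimum at the product end of the path. The calculation gives a reaction energy in electronic energy between the minima at the two ends of the path at B3LYP-D3(BJ)/def2-SVP in the gas phase that comes to -1.0 kcal/mol.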